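`CC[N-:1]/[N+:7](C)=[N:9]/C.COC(=O)[CH:4]=[CH2:5]`

What happens in this step, and how high is its barrier?

The bonds change in a ring of five reacting atoms at the saddle point: N1, N7, N9, C5 and C4. The reaction as drawn is `CC[N-:1]/[N+:7](C)=[N:9]/C.COC(=O)[CH:4]=[CH2:5]>>CC[N:1]1[N:7](C)[N:9](C)[CH2:5][C@H:4]1C(=O)OC`. The step drawn here, read from left to right, is a 1,3-dipolar cycloaddition of an azimine to an alkene.

The azimine `CC[N-:1]/[N+:7](C)=[N:9]/C` is a chain of three nitrogens. N1 carries an ethyl group and the formal negative charge, N7 carries a methyl group and the formal positive charge, and N9 carries a methyl group; a double bond joins N7 and N9. The alkene `[CH2:5]=[CH:4]C(=O)OC` is a methyl ester: C4 bears one hydrogen and the methoxycarbonyl group, and C5 is a methylene end. N9-C5 forms, and N1-C4 forms. C5-C4 drops to a single bond, and N9-N7 drops to a single bond. The transition state is exo, with the ester carbonyl group s-cis to the reacting C5-C4 double bond. The product is a neutral saturated ring of three nitrogens in a row and two carbons, and C4 is now a stereocentre bearing the ester group.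

Both barriers count from the separated molecules, at B3LYP-D3(BJ)/def2-SVP in the gas phase, with geometries and harmonic frequencies of that level; in this class two molecules meet at the saddle point. At absolute zero the vibrations still hold energy, the zero-point energy; its change up to the saddle point corrects the electronic barrier. This step has an electronic barrier of 7.9 kcal/mol; with zero-point energy it stands at 9.7 kcal/mol: a correction of +1.8 kcal/mol. 198 steps counted for the class: a median correction of +1.6 kcal/mol, four in five between +1.2 kcal/mol and +2.0 kcal/mol; this step's correction lies inside that range. A margin of 0.4 kcal/mol around the electronic barrier plus 1.6 kcal/mol took in at least four in five of these steps: keep it for a further step. Tried on this step: 7.9 kcal/mol and 1.6 kcal/mol add up to 9.5 kcal/mol; the calculation gives 9.7 kcal/mol: 0.2 kcal/mol off, inside the margin.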